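The step as drawn, with an aryl group on one end of the ring alkene and a methyl group on the other: `COc1ccccc1[C:1]1=[C:8](C)[CH2:4][O:2][C:5](=O)[CH2:3]1>>COc1ccccc1[C:1]([C:8](C)=[CH2:4])=[CH2:3].O=[C:5]=[O:2]`. As drawn, from left to right, this step is a retro-hetero-Diels-Alder loss of carbon dioxide from a 3,6-dihydro-2-pyranone to a diene. The reactant `COc1ccccc1[C:1]1=[C:8](C)[CH2:4][O:2][C:5](=O)[CH2:3]1` is a six-membered lactone: C1, C8, C4, O2, C5 and C3 make up the ring, and its one carbon-carbon double bond is C1-C8. C1 bears an ortho-methoxyphenyl group and is also bonded to the methylene carbon C3. C8 bears a methyl group and is also bonded to the methylene carbon C4. C4 is bonded to the ring oxygen O2, and C3 to the carbonyl carbon C5, which carries the exocyclic carbonyl oxygen and is also bonded to O2. The ester link O2 and C5 therefore spans the two methylene carbons. Neither the methyl group nor the methoxy group has a bond among the changes, and each methylene carbon keeps its two hydrogens. Two bonds break, C3-C5 and C4-O2, and the ring opens. In the diene `[CH2:4]=[C:8](C)[C:1](=[CH2:3])c1ccccc1OC`, C3-C1 rises to a double bond and C8-C4 rises to a double bond, leaving C3 and C4 as terminal methylene carbons, while C1-C8 drops to a single bond between the carbon with the aryl group and the carbon with the methyl group. In carbon dioxide `O=[C:5]=[O:2]`, O2-C5 rises to a double bond, and C5 now bears two doubly bonded oxygens. On geometries from B3LYP-D3(BJ)/def2-SVP throughout: electronic energies in the gas phase, with barriers from the reactant at its lowest located minimum. At B3LYP-D3(BJ)/def2-SVP this step's barrier is 37.8 kcal/mol, at B3LYP-D3(BJ)/def2-TZVP 35.3 kcal/mol: a move by -2.5 kcal/mol. Eight of ten of the 476 steps of its class computed alike show a move between -3.5 kcal/mol and -2.3 kcal/mol, with a median of -2.9 kcal/mol: this step lies inside that span. For a next step of this class computed alike: add the class's median to the barrier at B3LYP-D3(BJ)/def2-SVP and allow for 0.6 kcal/mol: so near the sum came to the barrier at B3LYP-D3(BJ)/def2-TZVP in eight of ten or more of these steps. For this step the sum is 34.9 kcal/mol and the barrier at B3LYP-D3(BJ)/def2-TZVP 35.3 kcal/mol: 0.4 kcal/mol apart, within the allowance. B3LYP-D3(BJ)/def2-TZVP puts this step's barrier too low: on the same geometries ωB97M-V/def2-TZVP gives 44.4 kcal/mol.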